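`CC1(C2OCCO2)CC[C:8](=[O+:2][O-:9])[CH2:6]C1`

What does it take to make H6-O9 and break H6-C6 in the reaction `CC1(C2OCCO2)CC[C:8](=[O+:2][O-:9])[CH2:6]C1>>C[C@]1(C2OCCO2)CC[C:8]([O:2][OH:9])=[CH:6]C1`, and how high is the barrier of this step?

As drawn, from left to right, this step is a 1,4-shift of a hydrogen from the syn alkyl group of a carbonyl oxide to its end oxygen.

The reactant is one molecule built on a six-membered carbon ring. C8 is a ring carbon with no hydrogen; it is doubly bonded to O2, which bears the formal positive charge, and O2 is joined to the end oxygen O9, which bears the formal negative charge. C6, the ring methylene next to C8, holds H6 and a second hydrogen. The other ring neighbour of C8 is also a methylene. The ring carbon opposite C8 bears a methyl group and a five-membered ring of three carbons and two oxygens, attached through the carbon between those two oxygens. In the same step as the exchange at H6, C6-C8 rises to a double bond and C8-O2 drops to a single bond. The product is an uncharged alkene: C8 now bears a hydroperoxy group in which O9 holds the former H6, and C6 keeps one hydrogen.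

In the steps of this class one molecule passes through the saddle point; either barrier is a height above the reactant at its lowest located minimum; energies, harmonic frequencies and geometries are from B3LYP-D3(BJ)/def2-SVP, gas phase. At absolute zero the vibrations still hold energy, the zero-point energy; its change up to the saddle point corrects the electronic barrier. This step shows 15.0 kcal/mol as electronic barrier and 12.3 kcal/mol with zero-point energy, hence a correction of -2.7 kcal/mol. Four in five corrections among 63 counted steps of this class fall between -3.1 kcal/mol and -2.4 kcal/mol; the median is -2.7 kcal/mol; the step told here lies inside that range. For a further step of the class: its electronic barrier less 2.7 kcal/mol, margin 0.4 kcal/mol: enough in at least four of five counted steps. 15.0 kcal/mol less 2.7 kcal/mol leaves 12.3 kcal/mol; computed: 12.3 kcal/mol; the gap, 0.0 kcal/mol, lies inside the margin.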